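Let us begin with what the forecaster had on the board: the drawn structures, the bonds that change, the level, the medium and the questions put to it. What it could not see is any number of the calculation. We write the step out in full, with its labels, and take our time over the drawing: `COc1ccc([N:3]=[N+:1]=[N-:2])cc1.N#C/[CH:8]=[CH:5]\C#N>>COc1ccc([N:3]2[N:1]=[N:2][C@H:5](C#N)[C@@H:8]2C#N)cc1`

The step drawn here, read from left to right, is a 1,3-dipolar cycloaddition of an azide to an alkene. Partner A is `COc1ccc([N:3]=[N+:1]=[N-:2])cc1`, which bears N1, N2 and N3, and partner B is `N#C/[CH:8]=[CH:5]\C#N`, which bears C5 and C8.

Let us read the drawing from left to right. N3 bears the aryl ring with its methoxy group, N1 is the central nitrogen and N2 is the terminal one. C5 and C8 are joined by a double bond, and each of them bears a cyano group. N3-C8 and N2-C5 are the two new bonds, and the product holds a five-membered ring made of N3, N1, N2, C5 and C8. On the way there C8-C5 drops to a single bond, and N3-N1 drops to a single bond as well.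

Now we follow the forecaster, who had only this much to go on. The forecaster reasoned that the two cyano groups would make the alkene a strong acceptor, and that the methoxy group would enrich the azide. It expected electrons to flow from the highest occupied orbital of the azide into the empty orbital of the alkene. The forecaster reasoned that this flow should ease the barrier, but that azides would still be reluctant dipoles. It expected the azide to pay for bending away from its straight line, and the alkene carbons should start to pyramidalize as well. The forecaster guessed a value for the barrier above the complex of the two partners. The forecaster mistook the terminal N2 for the more nucleophilic end, which in an azide is the substituted nitrogen, here N3, and it reasoned that N3 would trail with its conjugated aryl ring. It expected N2-C5 to be the shorter of the two forming bonds at the transition state, with a guessed length for each. The forecaster pictured both partners as only partly distorted there, and it concluded that the transition state would be central.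

Now we turn to the calculation, and we begin with the geometry. Along the path the bonds change in one stage. We look at the terminal nitrogen of the saddle point, where the optimised structure has N2-C5 at 2.02 Å at the transition state. The forecast of 2.20 Å for N2-C5 came out 0.18 Å too long. On the side of the aryl ring the same structure has N3-C8 at 2.07 Å. The forecast of 2.40 Å for N3-C8 came out 0.33 Å too long. For scale, the finished ring has N2-C5 at 1.50 Å at the product end of the path and N3-C8 at 1.47 Å.

Lengths alone leave us short of a measure for the electrons, so we add one: the bond orders are of Wiberg's kind, in the IAO basis and the charges are IAO charges, at B3LYP-D3(BJ)/def2-SVP. The bond order of N2-C5 at the transition state, 0.44, is larger than that of N3-C8, 0.38. In the bonds that the partners bring along we find a bond order of 1.38 for N3-N1 at the transition state, a bond order of 1.33 for C8-C5 and a bond order of 2.06 for N1-N2. N2-C5 has covered 46% of the way to its product bond order, and N3-C8 has covered 40% of the way to its product bond order. The two forming bonds have made 43% of their change in bond order on average. As for the place of this saddle point on the path, the blind forecast that the transition state would be central holds: the transition state is central.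

Next we ask where the electrons go. Partner A has given up 0.10 e of charge at the transition state, and partner B has taken up 0.10 e of charge at the transition state. At the aryl-bearing nitrogen the calculation takes us from a charge of -0.27 e on N3 at the reactant end of the path to a charge of -0.15 e on N3 at the transition state. On the orbital side of the board we write down the HOMO of partner A at -5.8 eV at B3LYP-D3(BJ)/def2-SVP and the LUMO of partner B at -3.2 eV at B3LYP-D3(BJ)/def2-SVP. The gap from the HOMO of partner B to the LUMO of partner A at B3LYP-D3(BJ)/def2-SVP, 7.6 eV, is larger than the gap from the HOMO of partner A to the LUMO of partner B at B3LYP-D3(BJ)/def2-SVP, 2.7 eV.

Before we come to any cost, we fix our convention: unless something else is named, an energy here is an electronic energy at ωB97M-V/def2-TZVP on geometries from B3LYP-D3(BJ)/def2-SVP in the gas phase and a barrier is counted from the complex of the two partners. What does it take to bring the two partners into the shape of the saddle point? The electronic distortion energy of partner B at B3LYP-D3(BJ)/def2-SVP in the gas phase, 11.3 kcal/mol, is smaller than that of partner A, 25.0 kcal/mol. Against that cost stands an electronic interaction energy of -24.2 kcal/mol between the two distorted partners at the transition state at B3LYP-D3(BJ)/def2-SVP in the gas phase. Looking at the two ends of the path, we have a -12.9 kcal/mol reaction energy at ωB97M-V/def2-TZVP//B3LYP-D3(BJ)/def2-SVP in the gas phase, in electronic energy, between the minima at the two ends of the path.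

That leaves the height of the climb itself. Level after level on the same structures (the saddle point and the minima on both sides, from B3LYP-D3(BJ)/def2-SVP), the barrier in electronic energy above the complex of the two partners in the gas phase reads 21.5 kcal/mol at B3LYP-D3(BJ)/def2-SVP, 18.4 kcal/mol at B3LYP/6-31G(d), 24.9 kcal/mol at M06-2X/6-311+G(d,p), 20.6 kcal/mol at PBE0-D3(BJ)/def2-TZVP and 24.0 kcal/mol at ωB97M-V/def2-TZVP. The blind forecast of 18.0 kcal/mol for the barrier in electronic energy above the complex of the two partners at ωB97M-V/def2-TZVP//B3LYP-D3(BJ)/def2-SVP in the gas phase came out 6.0 kcal/mol too low.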